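`COC(=O)[N-:6]/[N+:3](C)=[N:1]/C.COC[C:2]#[CH:9]>>COC[C:2]1=[CH:9][N:6](C(=O)OC)[N:3](C)[N:1]1C`

`COC(=O)[N-:6]/[N+:3](C)=[N:1]/C.c1cc([C:2]#[CH:9])co1>>COC(=O)[N:6]1[N:3](C)[N:1](C)[C:2](c2ccoc2)=[CH:9]1`

One class holds both reactions shown: taken from left to right as drawn, either one is a 1,3-dipolar cycloaddition of an azimine to an alkyne.

The methoxymethyl member and the 3-furyl member have one and the same azimine on the left-hand side, a chain of the three nitrogen atoms N1, N3 and N6. N1 and N3 each carry a methyl group, N6 carries a methoxycarbonyl group, N1-N3 is drawn as a double bond, N3 bears a positive formal charge and N6 a negative one. The other molecule on the left-hand side is a terminal alkyne with the triple bond C2-C9, in which C9 carries a hydrogen atom and C2 the varied group. The right-hand side of each reaction is one molecule, built on a five-membered ring that runs N1, N3, N6, C9, C2 and closes back on N1. Two bonds form in both members: N1-C2 and N6-C9. N1-N3 drops to a single bond, C2-C9 is a double bond in the ring, and the two formal charges are gone. The one group that is changed stands on C2. In the methoxymethyl member, a methylene carbon joined to C2 carries a methoxy oxygen. In the 3-furyl member, a furan ring of four carbon atoms and one oxygen atom is joined to C2 through a ring carbon. On the left-hand side the group sits on an alkyne carbon; on the right-hand side it sits on a ring carbon that holds the new bond N1-C2. C9, the atom next to it, holds the new bond N6-C9.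

Reaction energies are ranked with their signs, the more negative being the lower, and not ranked at 1.0 kcal/mol or less apart; the four numbers rest on the structures optimised at B3LYP-D3(BJ)/def2-SVP, on which the harmonic frequencies are computed at the same level; right-hand side less left-hand side, taken between the separate, relaxed molecules of the two sides: that is either member's reaction energy; the four reaction energies are computed at B3LYP-D3(BJ)/def2-SVP for the gas phase; free energy is meant at 298.15 K, with each molecule as an ideal gas at 1 atm; a product that is one molecule has less free motion than the two reactants had, and only the free energy counts that loss of entropy. For the reaction energy in electronic energy the calculation returns -67.0 kcal/mol for the methoxymethyl member and -66.0 kcal/mol for the 3-furyl member: too close to call, the difference being 1.0 kcal/mol. In free energy the methoxymethyl member shows a reaction energy of -49.2 kcal/mol, the 3-furyl member one of -48.1 kcal/mol: the methoxymethyl member is lower in reaction energy by 1.1 kcal/mol. The difference, the 3-furyl member's reaction energy less the methoxymethyl member's, is what a formal exchange would cost or give: the 3-furyl member's reaction forwards together with the methoxymethyl member's backwards. The shifts from electronic energy to free energy are +17.8 kcal/mol (the methoxymethyl member) and +17.9 kcal/mol (the 3-furyl member); that takes the difference from +1.0 kcal/mol to +1.1 kcal/mol: a change of 0.1 kcal/mol. For this class the count runs over 570 pairs, which draw on 377 reactions: a pair's difference changes by a median of 0.7 kcal/mol, against 17.1 kcal/mol for a reaction energy alone, both as sizes; in eight pairs out of ten the change is 1.3 kcal/mol or less; a lower member can be named in electronic energy in 447 pairs: in free energy the same member is lower in 418, the other in 1, and the call is too close in 28; this pair is one of the pairs counted for the class. If a further pair from the class is to be judged, carry the difference in electronic energy over unchanged; eight times out of ten the difference in free energy lies within 1.3 kcal/mol of that; of the 447 ranked pairs the ranking survives in 418; for a single reaction energy the median shift is 17.1 kcal/mol: at least twice a difference's 0.7 kcal/mol; agreement between the two settings is counted; the accuracy of the harmonic treatment is a separate matter. For this pair the rule is off by 0.1 kcal/mol, a miss within the 1.3 kcal/mol that covers eight pairs in ten; no ranking can be given in electronic energy; in free energy the methoxymethyl member is the lower.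

How often such an estimate holds was counted on some computed cases of the class; for further cases it may hold less often.

On the same geometries the more reliable ωB97M-V/def2-TZVP gives electronic reaction energies of -64.3 kcal/mol for the methoxymethyl member and -64.5 kcal/mol for the 3-furyl member. In free energy, by the same corrections as above, they become -46.5 kcal/mol for the methoxymethyl member and -46.6 kcal/mol for the 3-furyl member, so there the two reaction energies are too close to rank.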